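`N#C[C:1]1=[C:9](c2ccccc2F)[C@H:2]2O[C@@H:7]1[CH:6]=[CH:3]2>>N#C[c:1]1[c:9](-c2ccccc2F)[cH:2]o[cH:7]1.[CH:3]#[CH:6]`

`N#C[C:1]1=[C:9](c2ccco2)[C@H:2]2O[C@@H:7]1[CH:6]=[CH:3]2>>N#C[c:1]1[c:9](-c2ccco2)[cH:2]o[cH:7]1.[CH:3]#[CH:6]`

Read from left to right, both reactions drawn here are of one class: each is a retro-Diels-Alder loss of an alkyne from a 7-oxanorbornadiene to a furan.

Both reactions start from the same bicyclic core. Its six-membered carbon ring runs through C1, C9, C2, C3, C6 and C7, and a bridging oxygen joins C2 to C7. The ring has two carbon-carbon double bonds, one between C9 and C1 and one between C6 and C3. A cyano group stands on C1. Two bonds break, C2-C3 and C7-C6, and no bond forms between atoms that were apart. The oxygen stays on C2 and on C7. As drawn, C2-C9 and C1-C7 rise to double bonds, C9-C1 drops to a single bond, and C6-C3 becomes the triple bond of acetylene. C2, C9, C1, C7 and the oxygen make up the five-membered furan ring.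

The one change is the group on C9. The 2-fluorophenyl member has a benzene ring there, with fluorine on the ring carbon next to the point of attachment. The 2-furyl member has a furan ring there, attached through the carbon next to its oxygen. C9 is no end of a breaking bond, but it is bonded to C2, which is one. The products of each member are acetylene and a furan that carries the cyano group on C1 and the member's group on C9.

At 1.0 kcal/mol or less a gap counts as too close to call; the kind of energy and the level stay the same throughout: electronic energy, at B3LYP-D3(BJ)/def2-SVP; the energies in both media rest on the geometries optimised in the gas phase; for either member a barrier is the height above the reactant at its lowest located minimum. The 2-fluorophenyl member comes to a barrier of 39.1 kcal/mol in the gas phase, the 2-furyl member to one of 40.2 kcal/mol: the two lie 1.1 kcal/mol apart, and the 2-fluorophenyl member has the lower barrier. For the 2-fluorophenyl member the barrier in a conductor-like polarizable continuum model of acetonitrile is 39.3 kcal/mol, for the 2-furyl member it is 40.6 kcal/mol: the two lie 1.3 kcal/mol apart, and the 2-fluorophenyl member has the lower barrier. With the change of medium the 2-fluorophenyl member's barrier moves by +0.2 kcal/mol and the 2-furyl member's by +0.4 kcal/mol; with its sign, as the 2-furyl member's barrier less the 2-fluorophenyl member's, the gap reads +1.1 kcal/mol and then +1.3 kcal/mol: a move of 0.2 kcal/mol. Among 202 counted pairs that 157 reactions of the class form, the same change of medium moves a barrier by 0.2 kcal/mol in the median and a pair's gap by 0.3 kcal/mol, sizes without sign; eight of ten gaps move by 0.5 kcal/mol or less; where the gap is called in the gas phase, in 95 pairs, the order holds in the conductor-like model of acetonitrile in 90, turns in none and is too close to call in 5; the count takes in this pair too. Where a further pair of the class comes in, the estimate of the gap in the conductor-like model of acetonitrile is the gap in the gas phase, to within 0.5 kcal/mol in eight cases of ten; the barriers themselves move no further in this class: 0.2 kcal/mol in the median against 0.3 kcal/mol; these numbers are on the change of medium alone, not on how true the continuum model is. Here the gap moves by 0.2 kcal/mol, which is within the allowance of 0.5 kcal/mol; and the order stands: the lower barrier is the 2-fluorophenyl member's in the gas phase and in the conductor-like model of acetonitrile.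

How often such an estimate holds was counted on some computed cases of the class; for further cases it may hold less often.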